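In `O=[S:9]1CCC1.N#Cc1cccc([C:1](=[O:6])[O:2][OH:8])c1>>O=[S:9]1(=[O:8])CCC1.N#Cc1cccc([C:1]([OH:6])=[O:2])c1`, S9-O8 and H8-O6 form, while O8-H8 and O8-O2 break. O8 starts on O2 and ends on S9. H8 starts on O8 and ends on O6. As drawn, C1-O6 drops to a single bond and O2-C1 rises to a double bond. The cyano group of the peracid is drawn alike on both sides.

As drawn, from left to right, this step is an oxidation of a sulfoxide to a sulfone by a peracid. The barrier is computed for the neutral sulfoxide and the neutral peracid in the gas phase, so it gives no rate, and this step alone does not show how a sulfoxide compares with its sulfide.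

Which structures carry the energies? The saddle point and the minima on both sides were optimised at B3LYP-D3(BJ)/def2-SVP, and every other level named below is a single point on those structures. Two questions stay open. How high is the barrier, and how far does its number differ from level to level?

The setting, unless another is named: electronic energy, B3LYP-D3(BJ)/def2-SVP, the gas phase, with a barrier measured from the separated molecules. For the climb to the saddle point, the calculation gives a 4.1 kcal/mol barrier at B3LYP-D3(BJ)/def2-SVP in the gas phase, in electronic energy, above the separated molecules. For the step as a whole, it gives a -52.3 kcal/mol reaction energy at B3LYP-D3(BJ)/def2-SVP in the gas phase, in electronic energy, between the separate, relaxed molecules of the two sides.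

What comes from B3LYP-D3(BJ)/def2-TZVP, which keeps the name of the functional and changes the basis set? Its single point yields a 4.8 kcal/mol barrier at B3LYP-D3(BJ)/def2-TZVP//B3LYP-D3(BJ)/def2-SVP in the gas phase, in electronic energy, above the separated molecules. The whole step comes to a -68.6 kcal/mol reaction energy at B3LYP-D3(BJ)/def2-TZVP//B3LYP-D3(BJ)/def2-SVP in the gas phase, in electronic energy, between the separate, relaxed molecules of the two sides. Set against B3LYP-D3(BJ)/def2-SVP, B3LYP-D3(BJ)/def2-TZVP//B3LYP-D3(BJ)/def2-SVP moves the barrier, counted from the separated molecules, by 0.7 kcal/mol: the two values count as about the same; both barriers are in electronic energy in the gas phase.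

And what comes from B3LYP/6-31G(d)? This single point brings a 7.1 kcal/mol barrier at B3LYP/6-31G(d)//B3LYP-D3(BJ)/def2-SVP in the gas phase, in electronic energy, above the separated molecules. For the whole step, the figure is a -53.6 kcal/mol reaction energy at B3LYP/6-31G(d)//B3LYP-D3(BJ)/def2-SVP in the gas phase, in electronic energy, between the separate, relaxed molecules of the two sides. Set against B3LYP-D3(BJ)/def2-SVP, B3LYP/6-31G(d)//B3LYP-D3(BJ)/def2-SVP raises the barrier, counted from the separated molecules, by 3.0 kcal/mol; both barriers are in electronic energy in the gas phase.

What comes from M06-2X/6-31G(d)? The calculation arrives at a 17.7 kcal/mol barrier at M06-2X/6-31G(d)//B3LYP-D3(BJ)/def2-SVP in the gas phase, in electronic energy, above the separated molecules. The whole step stands at a -56.2 kcal/mol reaction energy at M06-2X/6-31G(d)//B3LYP-D3(BJ)/def2-SVP in the gas phase, in electronic energy, between the separate, relaxed molecules of the two sides. Set against B3LYP-D3(BJ)/def2-SVP, M06-2X/6-31G(d)//B3LYP-D3(BJ)/def2-SVP raises the barrier, counted from the separated molecules, by 13.6 kcal/mol; both barriers are in electronic energy in the gas phase.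

Two levels remain that share the basis set of the optimisation. What comes from PBE0-D3(BJ)/def2-SVP? Its single point yields a 7.4 kcal/mol barrier at PBE0-D3(BJ)/def2-SVP//B3LYP-D3(BJ)/def2-SVP in the gas phase, in electronic energy, above the separated molecules. The whole step comes to a -56.1 kcal/mol reaction energy at PBE0-D3(BJ)/def2-SVP//B3LYP-D3(BJ)/def2-SVP in the gas phase, in electronic energy, between the separate, relaxed molecules of the two sides. Set against B3LYP-D3(BJ)/def2-SVP, PBE0-D3(BJ)/def2-SVP//B3LYP-D3(BJ)/def2-SVP raises the barrier, counted from the separated molecules, by 3.3 kcal/mol; both barriers are in electronic energy in the gas phase.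

What, finally, comes from ωB97X-D/def2-SVP? This single point brings a 14.3 kcal/mol barrier at ωB97X-D/def2-SVP//B3LYP-D3(BJ)/def2-SVP in the gas phase, in electronic energy, above the separated molecules. For the whole step, the figure is a -56.4 kcal/mol reaction energy at ωB97X-D/def2-SVP//B3LYP-D3(BJ)/def2-SVP in the gas phase, in electronic energy, between the separate, relaxed molecules of the two sides. Set against B3LYP-D3(BJ)/def2-SVP, ωB97X-D/def2-SVP//B3LYP-D3(BJ)/def2-SVP raises the barrier, counted from the separated molecules, by 10.2 kcal/mol; both barriers are in electronic energy in the gas phase.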